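`C[C:7](=O)[O:6]/[CH:2]=[N:8]/C1OCCO1`

An acetyl group on O6 and a dioxolane ring on N8 flank the reacting atoms of the step `C[C:7](=O)[O:6]/[CH:2]=[N:8]/C1OCCO1>>C[C:7](=O)[N:8](C1OCCO1)[CH:2]=[O:6]`. The step drawn here, read from left to right, is a Mumm rearrangement. In the reactant `C[C:7](=O)[O:6]/[CH:2]=[N:8]/C1OCCO1` the atoms C7, O6, C2 and N8 form an unbranched chain. C7 is the carbonyl carbon of the acetyl group: it bears a methyl group and a carbonyl oxygen, and its remaining bond goes to O6. O6 links C7 to C2, a carbon that carries one hydrogen and a double bond to N8. N8 has two neighbours, C2 and the ring carbon of the five-membered dioxolane, which stands between the two ring oxygens. As drawn, N8-C7 forms and O6-C7 breaks in the same step. C2-O6 rises to a double bond, and C2-N8 drops to a single bond. In the product `C[C:7](=O)[N:8](C1OCCO1)[CH:2]=[O:6]`, N8 bears three carbon substituents: the acetyl group through C7, a formyl group through C2, with O6 as its carbonyl oxygen, and the dioxolane ring. The two barriers told here count from the reactant at its lowest located minimum; in this class one molecule passes through the saddle point; all at B3LYP-D3(BJ)/def2-SVP in the gas phase, the geometries and harmonic frequencies too. No vibration is ever at rest; what all of them keep at absolute zero is the zero-point energy, and its change enters the barrier. On this step a correction of -1.0 kcal/mol links the electronic barrier, 22.6 kcal/mol, to the barrier with zero-point energy, 21.6 kcal/mol. 155 of this class's steps give a median correction of -0.8 kcal/mol; their middle four fifths span -1.1 kcal/mol to -0.6 kcal/mol; the step told here lies inside that range. To estimate a further step of this class, take 0.8 kcal/mol off its electronic barrier and expect to be within 0.3 kcal/mol, as for at least four in five counted steps. 22.6 kcal/mol less 0.8 kcal/mol leaves 21.8 kcal/mol; computed: 21.6 kcal/mol; the gap, 0.2 kcal/mol, lies inside the margin.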